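Put yourself where the forecaster stood. It could see the structures, the two bonds that change, the level and the medium, and it could see no number at all: no energy, no length, no bond order. Here is what it had in front of it: `CSCC[C@@H](C(=O)O)[N:2](CCC[CH2:8][Br:5])Cc1oc(CO)cc(=O)c1O>>CSCC[C@@H](C(=O)O)[N+:2]1(Cc2oc(CO)cc(=O)c2O)CCC[CH2:8]1.[Br-:5]`. In kind, the step is a ring closure in which an amine displaces bromide from its own chain.

What can you read off the drawing? N2 carries three carbon groups: the four-carbon chain that ends in C8 and Br5, the carbon bearing the carboxylic acid, and the methylene that links it to the ring with the hydroxy group. N2-C8 forms and C8-Br5 breaks. The reactant has no formal charge. The product has a five-membered ring and a positive formal charge, and bromide is a separate anion.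

How high would you put the barrier from that alone? The forecaster reasoned that charge must separate in this step, and that this should cost energy. It reasoned that closing a five-membered ring should lower the barrier compared with a simple case between two molecules. The forecaster thought the nitrogen fairly electron-rich, and it judged the nearby groups to deactivate it mildly. It expected the carboxylic acid and the ring hydroxy group to offer some help to the departing bromide, but it judged the net gain to be limited. The forecaster concluded with one figure for the barrier.

And the geometry? The forecaster pictured a strongly stretched C8-Br5 at the transition state, and it reasoned that this length would reflect substantial ionisation. The forecaster thought the short tether would hold the nitrogen close. N2-C8 should then be advanced at the transition state, but it should stay longer than in the product.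

Now to the calculation. The source of geometries and energies is the neural network potential OrbMol v2. All is gas phase and electronic energy, with the minimum at the reactant end of the path as the zero, save where noted.

How high is the climb? The calculation gives a barrier of 23.0 kcal/mol, and the blind forecast of 23.0 kcal/mol for the barrier came out right to the printed digit. Next comes a 3.3 kcal/mol reaction energy between the minima at the two ends of the path, where the products lie together as an ion pair. Only one starting conformer was followed.

Now the bonds themselves. How far has each one changed? Bond orders are Wiberg's, from GFN2-xTB. The saddle point carries a C8-Br5 bond order of 0.54 at the transition state beside an N2-C8 bond order of 0.32.

Take the bond that breaks, C8-Br5. The bromide-bearing chain shows C8-Br5 at 1.96 Å at the reactant end of the path. The saddle point shows C8-Br5 at 2.53 Å at the transition state, and the forecast of 2.55 Å for C8-Br5 came out 0.02 Å too long.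

Now the bond that forms, N2-C8. The finished ring has N2-C8 at 1.53 Å at the product end of the path. Beside that stands N2-C8 at 2.06 Å at the transition state: the forecast of 2.05 Å for N2-C8 came out 0.01 Å too short. The potential learned to reproduce ωB97M-V/def2-TZVPD energies and forces. The uphill reaction energy belongs to the gas phase. A polar solvent stabilises the ammonium and bromide ions, and there such a ring closure runs downhill.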